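Note to self: groups at the reacting atoms come first. In the furan `C[c:4]1o[c:2](C)[cH:8][cH:1]1` a methyl group sits on C4 and another on C2, the two ring carbons next to the oxygen, and C1 and C8 carry one hydrogen each. The partner `C[C:3](C1CC1)=[S:7]` is a thiocarbonyl compound: C3 is double-bonded to S7 and bears a methyl group and a cyclopropyl group. The product side holds one molecule, the bicycle `C[C@:4]12O[C@:2](C)([CH:8]=[CH:1]1)[S:7][C@@:3]2(C)C1CC1`.

As drawn, from left to right, this step is a hetero-Diels-Alder reaction of a diene with a thiocarbonyl compound.

Two bonds are new on the product side: C4-C3 forms and C2-S7 forms. The furan ends carry the same group, while the partner's ends differ: carbon C3 goes to C4, sulfur S7 goes to C2. The new C4-C3 bond joins two carbons that carry no hydrogen, with a methyl group on C4 and the methyl and cyclopropyl groups on C3. Read with alternating bonds, the furan has its double bonds at C4-C1 and C8-C2, and each drops to a single bond. C1-C8 rises to a double bond, and C3-S7 drops to a single bond. The product has a six-membered ring of C4, C1, C8, C2, S7 and C3, with the oxygen bridging C4 and C2. Its drawing carries three stereocentres, at C4, C2 and C3.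

A single level serves throughout, B3LYP-D3(BJ)/def2-SVP in the gas phase, for geometries and harmonic frequencies too; both reaction energies are differences between the separate, relaxed molecules of the two sides, product side less reactant side; in this class two molecules become one; free energies are for ideal gases at 298.15 K, each species at 1 atm; the entropy term of a correction is minus that temperature times the change of entropy, so a loss of entropy gives it a plus sign. The correction of this step is +17.8 kcal/mol: its reaction energy is -4.0 kcal/mol in electronic energy and 13.8 kcal/mol in free energy. +16.2 kcal/mol is the entropy term by itself: two freely moving molecules have become one, which trades translation and rotation for vibration; the remaining +1.6 kcal/mol of the correction comes from zero-point energy and thermal enthalpy. Over 30,148 computed steps of every class in which two molecules become one (up to 28 non-hydrogen atoms), the median correction is +18.1 kcal/mol, four in five from +16.0 kcal/mol to +19.8 kcal/mol; so the rule by the count of molecules reads, for a step of no known class: its electronic reaction energy plus 18.1 kcal/mol, with 2.1 kcal/mol as the margin. That margin comes from the classes counted, most of them cycloadditions, and does not hold for every class: many steps that join two molecules add only about 15 kcal/mol. For the 160 steps counted in this class alone the correction has a median of +17.9 kcal/mol and spans +16.9 kcal/mol to +18.9 kcal/mol in four cases of five; this step's own correction lies inside that range. Knowing the class sharpens the estimate: add 17.9 kcal/mol to the electronic reaction energy of a further step to reach the one in free energy, margin 1.0 kcal/mol, that range's farthest reach from its median, which covers at least four in five of the counted steps; such a margin covers the correction alone and says nothing of how accurate either reaction energy is. The rule by the count of molecules, worked on this step, gives 14.1 kcal/mol where the calculation has 13.8 kcal/mol: 0.3 kcal/mol apart, inside that rule's margin of 2.1 kcal/mol. By the class's median, -4.0 kcal/mol plus 17.9 kcal/mol, the estimate for this step is 13.9 kcal/mol: a gap of 0.1 kcal/mol to the computed 13.8 kcal/mol, inside the class's margin of 1.0 kcal/mol; the nearer estimate is the class's.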